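The ring of reacting atoms at the saddle point of `C[C:1](=[O:7])/[CH:2]=[CH:5]/Cl.C/[CH:6]=[CH:4]/c1cc(F)cc(F)c1>>C[C:1]1=[CH:2][C@H:5](Cl)[C@H:4](c2cc(F)cc(F)c2)[C@@H:6](C)[O:7]1` has six members: O7, C1, C2, C5, C4 and C6. The step drawn here, read from left to right, is a hetero-Diels-Alder reaction of a heterodiene with an alkene. In the first reactant, O7 is double-bonded to C1, C1 carries a methyl group and is joined to C2, and C2 is double-bonded to C5, which holds the chlorine. In the second reactant, C6 carries a methyl group, C4 carries the aryl ring with two fluorines, and these two carbons are double-bonded to each other. Two bonds form, C5-C4 and O7-C6, so a ring closes through the oxygen. C2-C1 rises to a double bond. C5-C2, C1-O7 and C4-C6 each drop to a single bond.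

The transition state is endo. Its geometry and those of the minima on both sides were optimised at B3LYP-D3(BJ)/def2-SVP, and each other level here is a single point on those geometries. A sceptic has to ask what a barrier is worth with its level left unnamed. How high is this saddle point above the two molecules at the level that found it? What does each other level give for it? And how far does each of those numbers stand from the geometry's own?

Unless something else is named, an energy here is an electronic energy at B3LYP-D3(BJ)/def2-SVP in the gas phase and a barrier is counted from the separated molecules. The calculation gives this step a 13.6 kcal/mol barrier above the separated molecules, in electronic energy at B3LYP-D3(BJ)/def2-SVP in the gas phase. The first single point assigns the step a 26.6 kcal/mol barrier above the separated molecules, in electronic energy at B3LYP/def2-SVP//B3LYP-D3(BJ)/def2-SVP in the gas phase. A change of basis set alone leads to a 13.9 kcal/mol barrier above the separated molecules, in electronic energy at B3LYP-D3(BJ)/6-31G(d)//B3LYP-D3(BJ)/def2-SVP in the gas phase. Another functional on the same basis set brings a 12.1 kcal/mol barrier above the separated molecules, in electronic energy at PBE0-D3(BJ)/def2-SVP//B3LYP-D3(BJ)/def2-SVP in the gas phase. Two levels remain, each with a new functional and a new basis set. One of them assigns the step a 20.4 kcal/mol barrier above the separated molecules, in electronic energy at M06-2X/def2-TZVP//B3LYP-D3(BJ)/def2-SVP in the gas phase. The other assigns it a 20.1 kcal/mol barrier above the separated molecules, in electronic energy at ωB97M-V/def2-TZVP//B3LYP-D3(BJ)/def2-SVP in the gas phase.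

Now the reaction energies, taken in the same order of levels. What lies between the two sides at the level of the geometries? The step has a reaction energy that comes to -30.2 kcal/mol between the separate, relaxed molecules of the two sides, in electronic energy at B3LYP-D3(BJ)/def2-SVP in the gas phase. The first single point assigns a reaction energy that comes to -19.3 kcal/mol between the separate, relaxed molecules of the two sides, in electronic energy at B3LYP/def2-SVP//B3LYP-D3(BJ)/def2-SVP in the gas phase. The change of basis set leads to a reaction energy that comes to -29.7 kcal/mol between the separate, relaxed molecules of the two sides, in electronic energy at B3LYP-D3(BJ)/6-31G(d)//B3LYP-D3(BJ)/def2-SVP in the gas phase. The other functional on the same basis set brings a reaction energy that comes to -38.1 kcal/mol between the separate, relaxed molecules of the two sides, in electronic energy at PBE0-D3(BJ)/def2-SVP//B3LYP-D3(BJ)/def2-SVP in the gas phase. One of the two remaining levels assigns a reaction energy that comes to -30.0 kcal/mol between the separate, relaxed molecules of the two sides, in electronic energy at M06-2X/def2-TZVP//B3LYP-D3(BJ)/def2-SVP in the gas phase. The other assigns a reaction energy that comes to -30.8 kcal/mol between the separate, relaxed molecules of the two sides, in electronic energy at ωB97M-V/def2-TZVP//B3LYP-D3(BJ)/def2-SVP in the gas phase.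

One question is still open: how far does each barrier stand from the geometry's own number? For the first single point, in electronic energy in the gas phase, the change from B3LYP-D3(BJ)/def2-SVP to B3LYP/def2-SVP//B3LYP-D3(BJ)/def2-SVP raises the barrier, counted from the separated molecules, by 13.0 kcal/mol. For the change of basis set alone, in electronic energy in the gas phase, the change from B3LYP-D3(BJ)/def2-SVP to B3LYP-D3(BJ)/6-31G(d)//B3LYP-D3(BJ)/def2-SVP moves the barrier, counted from the separated molecules, by 0.3 kcal/mol: the two values count as about the same. For the other functional on the same basis set, in electronic energy in the gas phase, the change from B3LYP-D3(BJ)/def2-SVP to PBE0-D3(BJ)/def2-SVP//B3LYP-D3(BJ)/def2-SVP lowers the barrier, counted from the separated molecules, by 1.5 kcal/mol. Of the two remaining levels, take the one named first: in electronic energy in the gas phase, the change from B3LYP-D3(BJ)/def2-SVP to M06-2X/def2-TZVP//B3LYP-D3(BJ)/def2-SVP raises the barrier, counted from the separated molecules, by 6.8 kcal/mol. And for the final level, in electronic energy in the gas phase, the change from B3LYP-D3(BJ)/def2-SVP to ωB97M-V/def2-TZVP//B3LYP-D3(BJ)/def2-SVP raises the barrier, counted from the separated molecules, by 6.5 kcal/mol.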